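I look at the drawing: `COc1cccc(/[CH:5]=[CH:6]/[CH2:8][O:4][CH:3]=[CH2:7])c1>>COc1cccc([C@@H:5]([CH2:7][CH:3]=[O:4])[CH:6]=[CH2:8])c1`. C5 carries the aryl ring with its methoxy group, and C5 is double-bonded to C6. C6 is bonded to the methylene carbon C8. C8 carries O4, and O4 sits on C3. C3 is double-bonded to the terminal carbon C7. On the right side C5 has the aryl ring, a vinyl group made of C6 and C8, and a side chain through C7 that ends in the aldehyde carbon C3.

I read off the changes. C7-C5 forms. O4-C8 breaks. C3-O4 rises to a double bond, and so does C8-C6. C7-C3 drops to a single bond, and so does C6-C5. As drawn, from left to right, this step is a Claisen-type [3,3]-sigmatropic rearrangement of an allyl vinyl or allyl aryl ether, sulfide or amine.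

What could be foreseen from the structures alone? The forecaster reasoned that the new carbonyl would release energy. It reasoned that this release would keep the transition state roughly midway. The forecaster judged the ether bond O4-C8 to be weak and the allylic fragment to be well stabilized. It expected O4-C8 to stretch considerably before C7-C5 had closed much. The forecaster assumed a single saddle and no intermediate, which would give a path in one stage. The forecaster reasoned that the aryl group on C5 would change the barrier of the parent allyl vinyl ether only modestly. It expected the loss of conjugation to be roughly offset by stabilization of the loosening fragment.

Now I go to the path. I fix the terms ahead of any number: energies are given in electronic energy at B3LYP-D3(BJ)/def2-SVP in the gas phase and a barrier is counted from the minimum at the reactant end of the path, unless something else is named. Charges are IAO charges and bond orders are Wiberg bond orders in the IAO basis.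

I stop at the saddle point and check C7-C5 and O4-C8: at 41% of the stretch of the path in which the bonds change, the electronic energy at B3LYP-D3(BJ)/def2-SVP in the gas phase is 26.0 kcal/mol above the minimum at the reactant end of the path, with C7-C5 at 2.39 Å (bond order 0.29), O4-C8 at 2.00 Å (0.37).

Where does the transition state lie? 41% of the stretch of the path in which the bonds change lies before the transition state. The blind forecast that the transition state would be central holds: early or late is judged here by the bond orders: on average the two forming and breaking bonds have come 45% of their way at the transition state (early under 40%, late over 60%), which makes it central; the place on the way, in per cent of the stretch, is a second measure.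

How high is the climb? The calculation gives a barrier of 31.6 kcal/mol above the minimum at the reactant end of the path, in electronic energy at ωB97M-V/def2-TZVP//B3LYP-D3(BJ)/def2-SVP in the gas phase, and beside it stands a barrier of 26.0 kcal/mol above the minimum at the reactant end of the path, in electronic energy at B3LYP-D3(BJ)/def2-SVP in the gas phase. The blind forecast of 27.0 kcal/mol for the barrier in electronic energy above the minimum at the reactant end of the path at B3LYP-D3(BJ)/def2-SVP in the gas phase turned out 1.0 kcal/mol too high, which counts as a hit.

Do O4-C8 and C7-C5 change together or one after the other? The blind forecast that O4-C8 would change before C7-C5 along the path holds: along the path O4-C8 changes before C7-C5. O4-C8 reaches half of its change at 34% of the stretch of the path in which the bonds change, and C7-C5 reaches half of its change at 57% of that stretch. The blind forecast that the path would run in one stage holds: the path runs in one stage.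

I go on along the path. Now C7-C5 and O4-C8 once more: at 73% of the stretch of the path in which the bonds change, the electronic energy at B3LYP-D3(BJ)/def2-SVP in the gas phase is 15.6 kcal/mol above the minimum at the reactant end of the path, with C7-C5 at 2.00 Å (bond order 0.67), O4-C8 at 2.32 Å (0.10). From the point at 73% of that stretch the energy has 27.5 kcal/mol yet to fall to the minimum at the product end of the path. The step closes with a reaction energy that comes to -11.9 kcal/mol between the minima at the two ends of the path, in electronic energy at B3LYP-D3(BJ)/def2-SVP in the gas phase.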